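What is the barrier of this step, how does it depend on the kind of calculation, and what is to be allowed for on a next step of its class? As drawn in `C=[C:2]([O:3]C)/[CH:4]=[C:8](\N)O>>C=[C:2]=[CH:4][C:8](N)(O)[O:3]C`, C2 carries a methoxy group through O3 and a methylene end, its neighbour C4 carries one hydrogen, and C8, next along the chain, carries an amino group and a hydroxy group. A carbon-oxygen bond forms, a carbon-oxygen bond breaks, a carbon-carbon single bond becomes a double bond and a carbon-carbon double bond becomes a single bond: this step and the other members of its class, steps that start from one molecule, taken from two public data sets and computed anew, share this pattern of bonds. In the steps of one class the same bonds change and the same ones share an atom; the members have at most 10 non-hydrogen atoms. The reactant is an open chain of four carbons, the methylene carbon, C2, C4 and C8, with a double bond at each end of the chain and a single bond between C2 and C4. O3 and C8 share no bond in the reactant. In the step, C2-O3 breaks and C8-O3 forms, while C8-C4 drops to a single bond and C2-C4 rises to a double bond. At the saddle point the reacting atoms C2, O3, C8 and C4 form a ring of four atoms. New in the product are three carbons in a row joined by two double bonds, from the methylene carbon through C2 to C4, with C2 bearing only these two carbon neighbours. C8 now bears the methoxy group beside the amino and hydroxy groups. Electronic energies in the gas phase, barriers from the minimum at the reactant end of the path; both levels on geometries from B3LYP-D3(BJ)/def2-SVP. +0.6 kcal/mol: by so much this step's barrier moves from B3LYP-D3(BJ)/def2-SVP, 63.0 kcal/mol, to ωB97M-V/def2-TZVP, 63.6 kcal/mol. Its class, 302 steps computed alike, has a median of +0.7 kcal/mol for that change, with eight of ten from -1.5 kcal/mol to +4.4 kcal/mol: this step lies inside that span. Here the allowance outweighs the class's median move, +0.7 kcal/mol; for a next step of this class computed alike, add the class's median to its barrier at B3LYP-D3(BJ)/def2-SVP and allow 3.7 kcal/mol either way for the barrier at ωB97M-V/def2-TZVP: the sum lay that near in eight of ten or more of the steps counted. If nothing is added, this step's barrier at B3LYP-D3(BJ)/def2-SVP is 0.6 kcal/mol off the one at ωB97M-V/def2-TZVP; the class's median added gives a sum of 63.7 kcal/mol, 0.1 kcal/mol away: within the allowance. The 302 steps counted include this step.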